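In `CCC[N+:7]([BH-:9](C)C)=[C:5](C)C>>CCC[N:7]([B:9](C)C)[CH:5](C)C`, where does H9 stand at the top of the path, and how high is that top?

The step drawn here, read from left to right, is a hydride shift from boron to carbon in the Lewis adduct of a borane and an imine. The step starts from the Lewis adduct of the borane and the imine, and the B-N bond stays; the saddle point and the path are computed here for that adduct alone, in the gas phase.

Reading the drawing: B9 carries H9 and two methyl groups and is bonded to N7. N7 also bears a propyl chain and is double-bonded to C5, which carries two methyl groups. Formally N7 is positive and B9 negative on the left; both are neutral on the right. One bond forms, H9-C5, and one breaks, B9-H9. C5-N7 drops to a single bond. B9 and C5 are both attached to N7, so H9 travels between two neighbours of one atom.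

Open points: how long are the two reacting bonds at the top, how far has each changed, and what charge do the atoms involved carry? Is there any stop on the way?

Lengths first. The optimised structure has 1.89 Å for H9-C5 and 1.27 Å for B9-H9 at the transition state. For scale, the starting structure has a B9-H9 distance of 1.23 Å at the reactant end of the path, and the finished one has an H9-C5 distance of 1.10 Å at the product end of the path.

Now bond orders. By bond order is meant the Wiberg bond order in the IAO basis, by charge the IAO charge, at B3LYP-D3(BJ)/def2-SVP. The optimised structure carries H9-C5 with a bond order of 0.12 at the transition state and B9-H9 with a bond order of 0.75. Around N7 it holds C5-N7 with a bond order of 1.39 and B9-N7 with a bond order of 0.63. In terms of progress, H9-C5 has made 12% of its change in bond order, and B9-H9 has made 20% of its change in bond order. On average the two forming and breaking bonds stand at 16% of their change in bond order. The transition state is early, and the path runs in one stage.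

What about charge on the moving hydrogen and on the carbon that takes it? The calculation pairs a charge of -0.06 e on H9 at the reactant end of the path with a charge of -0.01 e on H9 at the transition state. The carbon end pairs a charge of 0.23 e on C5 at the reactant end of the path with a charge of 0.30 e on C5 at the transition state.

Now the height. Unless the sentence names something else, read every energy as free energy (harmonic, 1 M) at ωB97M-V/def2-TZVP on geometries from B3LYP-D3(BJ)/def2-SVP in the gas phase and every barrier as measured from the reactant at its lowest located minimum. Crossing the top takes a barrier of 24.6 kcal/mol above the reactant at its lowest located minimum, in free energy (harmonic, 1 M) at ωB97M-V/def2-TZVP//B3LYP-D3(BJ)/def2-SVP in the gas phase.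

And where does the step end? The end point is a reaction energy that comes to -28.0 kcal/mol between the reactant and the product, each at its lowest located minimum, in free energy (harmonic, 1 M) at ωB97M-V/def2-TZVP//B3LYP-D3(BJ)/def2-SVP in the gas phase.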